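The bonds to be made and broken are named by the labels in `CC(=O)[C@:3](C)([CH3:7])[Se@:6](C)=[O:8]>>CC(=O)[C:3](C)=[CH2:7].C[Se:6][OH:8]`. The step drawn here, read from left to right, is a selenoxide syn elimination. Two bonds break, H7-C7 and C3-Se6, and one forms, H7-O8. The reactant `CC(=O)C(C)(C)[Se@](C)=O` is a ketone whose acetyl group stands on C3, and the carbonyl group of that acetyl unit carries no label. C3 bears no hydrogen. Its four neighbours are the acetyl carbon, an unlabelled methyl group, the methyl carbon C7 and the selenium atom Se6. C7 bears three hydrogens, and H7 is one of them. Se6 has three neighbours as drawn: C3, a methyl group of its own and O8, to which it is joined by a double bond. O8 has no other neighbour in the reactant. The hydrogen that is lost from carbon and the oxygen that receives it therefore sit on different arms of the C3-Se6 unit: H7 on the carbon side, through C7, and O8 on the selenium side. The reacting atoms are C3, C7, H7, O8 and Se6, and at the saddle point they form a ring of five atoms, with the acetyl carbonyl group s-trans to the forming C7-C3 double bond. Two molecules stand on the right of the arrow. In `[CH2:7]=[C:3](C)C(C)=O`, C7-C3 rises to a double bond; C3 now bears the acetyl group, the unlabelled methyl group and C7, and C7 is a methylene end next to the ketone. In `C[Se:6][OH:8]`, Se6-O8 drops to a single bond; Se6 now bears its methyl group and O8, and O8 bears the former H7. B3LYP-D3(BJ)/def2-SVP for energies, geometries and harmonic frequencies alike, an ideal gas at 298.15 K and 1 atm; in this class one molecule passes through the saddle point, and barriers count from the reactant at its lowest located minimum. Added here are the changes in zero-point energy and thermal enthalpy and the entropy term, which is minus the temperature times the change in entropy. In electronic energy 15.8 kcal/mol, in free energy 13.2 kcal/mol: this reaction's correction comes to -2.6 kcal/mol. 69 reactions of the class are counted: their median correction is -3.6 kcal/mol, and four of five run from -4.3 kcal/mol to -3.0 kcal/mol; here it lies over that range. A margin of 0.7 kcal/mol around the electronic barrier less 3.6 kcal/mol took in at least four in five of these reactions: keep it for a further reaction. 15.8 kcal/mol less 3.6 kcal/mol leaves 12.2 kcal/mol; computed: 13.2 kcal/mol; the gap, 1.0 kcal/mol, lies outside the margin. B3LYP-D3(BJ)/def2-SVP puts this step's electronic barrier too low: on the same geometries ωB97M-V/def2-TZVP gives 24.6 kcal/mol.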